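Which groups sit on or next to the reacting atoms of `COC(=O)[C:1]1=[C:2](C2OCCO2)[CH2:8][N:6]=[N:7][CH2:9]1>>COC(=O)[C:1]([C:2](C1OCCO1)=[CH2:8])=[CH2:9].[N:6]#[N:7]`? C1 carries the ester group, a methyl ester joined through its carbonyl carbon, and C2 carries a dioxolane ring joined through the carbon between its two oxygen atoms. Neither C1 nor C2 bears a hydrogen. C8 and C9 are methylene groups: C8 is bound to C2 and N6, and C9 is bound to C1 and N7.

The step drawn here, read from left to right, is a retro-Diels-Alder loss of dinitrogen from a 3,6-dihydropyridazine to a diene.

What is the molecule on the left? It is `COC(=O)C1=C(C2OCCO2)CN=NC1`, a six-membered ring with two adjacent nitrogen atoms joined by a double bond and with one carbon-carbon double bond.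

What stands on the right? There are two separate molecules: dinitrogen, `N#N`, and the open-chain diene `[CH2:9]=[C:1]([C:2](=[CH2:8])C1OCCO1)C(=O)OC`. In the diene, C1 and C2 are the two inner carbons, and C8 and C9 are the two methylene ends.

Which bonds are gone? Two bonds break, C8-N6 and C9-N7, both of them carbon-nitrogen single bonds as drawn. Neither nitrogen keeps a bond to carbon on the right side.

Which bonds are new? No pair of atoms that is unbonded on the left is bonded on the right; the change among the remaining bonds is one of order. C8-C2 rises to a double bond. C1-C9 rises to a double bond. C2-C1 drops to a single bond. N7-N6 rises to a triple bond.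

All energies are electronic energies in the gas phase; the geometries come from B3LYP-D3(BJ)/def2-SVP and stay the same at both levels; each reaction energy is taken between the separate, relaxed molecules of the two sides. For this step the calculation gives a reaction energy of -32.2 kcal/mol at B3LYP/def2-SVP and of -28.1 kcal/mol at B3LYP-D3(BJ)/def2-SVP, a shift of +4.1 kcal/mol. Over 345 counted steps of this class, the shift has a median of +3.9 kcal/mol, eight of ten from +3.3 kcal/mol to +5.6 kcal/mol; among those counted, this step lies inside that span. Given a further step of the class, add 3.9 kcal/mol to its reaction energy at B3LYP/def2-SVP to estimate the one at B3LYP-D3(BJ)/def2-SVP, with a margin of 1.7 kcal/mol, that span's farthest reach from its median; the margin is on the shift between the two levels alone, not on how accurate either level is. This step by the rule: -32.2 kcal/mol plus 3.9 kcal/mol comes to -28.3 kcal/mol; the value computed at B3LYP-D3(BJ)/def2-SVP is -28.1 kcal/mol; the two values lie 0.2 kcal/mol apart, inside the margin. For steps of this kind the more reliable ωB97M-V/def2-TZVP puts the reaction energy about 5 kcal/mol lower than B3LYP-D3(BJ)/def2-SVP does, which would make it about -33 kcal/mol for this step.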